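The reactant `C[C:6]([N:4]=[C:7]=N)=[CH2:1]` is a chain. C6 carries a methyl group, the methylene end C1 through a double bond, and the nitrogen N4. N4 is doubly bonded to C7, and C7 in turn is doubly bonded to a terminal nitrogen that bears a hydrogen. C7 therefore sits between two nitrogens with a double bond to each, and C1 stands at the other end of the four-atom run C1, C6, N4, C7.

What has to happen to reach `[H]/N=[C:7]1\[N:4]=[C:6](C)[CH2:1]1`? The two ends of that run are joined, so C1-C7 forms and a ring closes. In the drawn structures C6-C1 drops to a single bond, C6-N4 rises to a double bond, and N4-C7 drops to a single bond. The double bond from C7 to the outer nitrogen stays where it was and ends up outside the ring, as does the methyl group on C6. At the saddle point the reacting atoms form a ring of four atoms.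

How high is the saddle point, and how does the answer depend on the level at which it is asked? The saddle point and the minima on both sides were optimised at B3LYP-D3(BJ)/def2-SVP; every other level named below is a single point on those structures. On the convention for what comes next: barriers are counted from the minimum at the reactant end of the path; unless something else is named they are given in electronic energy, in the gas phase, at B3LYP-D3(BJ)/def2-SVP.

What does the dispersion term contribute to the climb? In the calculation, at B3LYP-D3(BJ)/def2-SVP, in electronic energy, the D3(BJ) dispersion term moves the barrier, counted from the minimum at the reactant end of the path, by 0.1 kcal/mol, which counts as about the same.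

What does a change of both the density functional and the basis set do? For the range-separated level with the triple-zeta basis, set against B3LYP-D3(BJ)/def2-SVP, ωB97M-V/def2-TZVP//B3LYP-D3(BJ)/def2-SVP lowers the barrier, counted from the minimum at the reactant end of the path, by 3.4 kcal/mol, both in electronic energy in the gas phase.

Now the barriers themselves, level by level: keeping the structures of the saddle point and of the minima on both sides as B3LYP-D3(BJ)/def2-SVP gave them, the barrier in electronic energy above the minimum at the reactant end of the path in the gas phase is 42.5 kcal/mol at B3LYP-D3(BJ)/def2-SVP, 42.7 kcal/mol at B3LYP/def2-SVP, 41.5 kcal/mol at M06-2X/def2-TZVP and 39.1 kcal/mol at ωB97M-V/def2-TZVP.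

Where does the ring product lie against the open chain? At the level of the geometry the ring closure has a 9.1 kcal/mol reaction energy in electronic energy between the minima at the two ends of the path at B3LYP-D3(BJ)/def2-SVP in the gas phase. With the dispersion term left out, the two minima are separated by an 8.8 kcal/mol reaction energy in electronic energy between the minima at the two ends of the path at B3LYP/def2-SVP//B3LYP-D3(BJ)/def2-SVP in the gas phase. The next level in the series gives a 6.3 kcal/mol reaction energy in electronic energy between the minima at the two ends of the path at M06-2X/def2-TZVP//B3LYP-D3(BJ)/def2-SVP in the gas phase. The series ends with a 2.9 kcal/mol reaction energy in electronic energy between the minima at the two ends of the path at ωB97M-V/def2-TZVP//B3LYP-D3(BJ)/def2-SVP in the gas phase.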